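Let us start with the bonds, and you can follow them on the labelled drawing `C[c:4]1[nH][c:3](O)[cH:8][n:5]1>>C[C:4]12N[C:3]1(O)[CH:8]=[N:5]2`. Only one bond is new: C3-C4 forms. Where do these two atoms sit? In the reactant `C[c:4]1[n:5][cH:8][c:3](O)[nH]1` they are the two ring carbons on either side of the ring nitrogen that carries a hydrogen. C4 bears the methyl group and C3 bears the hydroxyl group. Once they are joined, the product `C[C:4]12[N:5]=[CH:8][C:3]1(O)N2` has two small rings that share the new bond. What happens to the other bonds? C3-C8 drops to a single bond. C8-N5 rises to a double bond. C4-N5 drops to a single bond. No bond of the drawing breaks. At the saddle point C3 and C4 form a ring of three atoms with the nitrogen that carries a hydrogen, while the changing bonds make the larger ring of C3, C8, N5 and C4.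

Now you need an energy, and an energy always comes with a convention. Ours is this one: barriers are counted from the minimum at the reactant end of the path; unless something else is named they are given in electronic energy, in the gas phase, at B3LYP-D3(BJ)/def2-SVP. The saddle point and the minima on both sides of it were optimised there, and every other level is a single point on those structures.

How high is the climb at the geometry's own level? The calculation gives a barrier in electronic energy above the minimum at the reactant end of the path at B3LYP-D3(BJ)/def2-SVP in the gas phase that comes to 107.6 kcal/mol. And where does the path end? For the whole step the calculation gives an 83.1 kcal/mol reaction energy in electronic energy between the minima at the two ends of the path at B3LYP-D3(BJ)/def2-SVP in the gas phase.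

What does the number do when you change the level? Take the closest name on the list to begin with. The calculation gives a barrier in electronic energy above the minimum at the reactant end of the path at B3LYP/def2-SVP//B3LYP-D3(BJ)/def2-SVP in the gas phase that comes to 107.6 kcal/mol. Set beside the starting value, in electronic energy in the gas phase, the change from B3LYP-D3(BJ)/def2-SVP to B3LYP/def2-SVP//B3LYP-D3(BJ)/def2-SVP moves the barrier, counted from the minimum at the reactant end of the path, by 0.0 kcal/mol, which counts as about the same. The end of the path comes out with an 83.0 kcal/mol reaction energy in electronic energy between the minima at the two ends of the path at B3LYP/def2-SVP//B3LYP-D3(BJ)/def2-SVP in the gas phase.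

Then comes the level whose name shares nothing with the other two. Here the calculation gives a barrier in electronic energy above the minimum at the reactant end of the path at M06-2X/def2-TZVP//B3LYP-D3(BJ)/def2-SVP in the gas phase that comes to 103.7 kcal/mol, and for the step as a whole a 77.3 kcal/mol reaction energy in electronic energy between the minima at the two ends of the path at M06-2X/def2-TZVP//B3LYP-D3(BJ)/def2-SVP in the gas phase. Which way has the barrier moved, and by how much? By the calculation, in electronic energy in the gas phase, the change from B3LYP-D3(BJ)/def2-SVP to M06-2X/def2-TZVP//B3LYP-D3(BJ)/def2-SVP lowers the barrier, counted from the minimum at the reactant end of the path, by 3.9 kcal/mol.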